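`c1cc([C@@H:9]2[CH:7]=[CH:2][CH2:3][N:5]=[N:6]2)co1`

When a six-membered cyclic azo compound bearing a furan ring loses dinitrogen, how high is the barrier on the path to the E-alkene and on the path to the Z-alkene, and what gap lies between them?

On the drawn ring, C9 carries the furan ring and one hydrogen, and it is bonded to N6 and C7. C3 is a methylene group bonded to N5 and C2. C7 and C2 are joined by a double bond, and N5 and N6 by another. The furan ring is the only substituent. The ring of `[CH:2]1=[CH:7][C@@H:9](c2ccoc2)[N:6]=[N:5][CH2:3]1` has six members, four carbon atoms and two nitrogen atoms. C9 is the one stereocentre, and the two paths are drawn from its two mirror-image forms, `C1=C[C@@H](c2ccoc2)N=NC1` and `C1=C[C@H](c2ccoc2)N=NC1`, but either enantiomer can take either path.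

Both paths break the same two bonds, C9-N6 and C3-N5. In both, C9-C7 rises to a double bond, C2-C3 rises to a double bond, C7-C2 drops to a single bond, and N5-N6 becomes the triple bond of dinitrogen. The Z-alkene path is `c1cc([C@@H:9]2[CH:7]=[CH:2][CH2:3][N:5]=[N:6]2)co1>>c1cc(/[CH:9]=[CH:7]\[CH:2]=[CH2:3])co1.[N:6]#[N:5]`, and the E-alkene path is `c1cc([C@H:9]2[CH:7]=[CH:2][CH2:3][N:5]=[N:6]2)co1>>c1cc(/[CH:9]=[CH:7]/[CH:2]=[CH2:3])co1.[N:6]#[N:5]`. The products are `[CH2:3]=[CH:2]/[CH:7]=[CH:9]\c1ccoc1` and `[CH2:3]=[CH:2]/[CH:7]=[CH:9]/c1ccoc1`. In the Z-alkene the furan ring and C2 stand on the same side of the C9-C7 double bond, and in the E-alkene on opposite sides.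

The forecaster pictured two positions for the furan ring on C9 in the opening ring: pseudo-equatorial and pseudo-axial. It reasoned that the pseudo-equatorial position would lead to the E-alkene, with the furan ring turned away from the hydrogen on C2. It reasoned that the pseudo-axial position would lead to the Z-alkene and, mistakenly, that it would push the furan ring toward that same hydrogen; in the opening ring that hydrogen points outward, and a pseudo-axial group approaches the inner hydrogen on C3 instead. The forecaster argued that the supposed contact with the hydrogen on C2 should already be felt at the transition state, and that it would add to the preference of a ring substituent for the pseudo-equatorial position. It thought that the flat furan ring could turn its face and reduce the contact. The forecaster expected that the E-alkene path would have the lower barrier, and it guessed a definite size for the gap between the two.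

Energies are given in electronic energy at ωB97M-V/def2-TZVP//B3LYP-D3(BJ)/def2-SVP in the gas phase, unless something else is named, and a barrier is counted from the reactant at its lowest located minimum. The blind forecast that the E-alkene path would have the lower barrier holds: the barrier in electronic energy above the reactant at its lowest located minimum at ωB97M-V/def2-TZVP//B3LYP-D3(BJ)/def2-SVP in the gas phase on the E-alkene path, 9.3 kcal/mol, is lower than that on the Z-alkene path, 12.9 kcal/mol. As to the size of the gap, the blind forecast of 3.0 kcal/mol for the gap by which the E-alkene path would lie below the other, both barriers taken in electronic energy above the reactant at its lowest located minimum at ωB97M-V/def2-TZVP//B3LYP-D3(BJ)/def2-SVP in the gas phase, came out 0.6 kcal/mol too small, which counts as a hit.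

Now each path in turn, from the reactant to its transition state. The Z-alkene path comes first. Of the two carbon-nitrogen bonds on this path, C3-N5 at the Z-alkene transition state, 1.72 Å, is shorter than C9-N6, 1.94 Å. Turning to the E-alkene path, C3-N5 at the E-alkene transition state, 1.69 Å, is shorter than C9-N6, 1.91 Å.

For the next point, by bond order is meant the Wiberg bond order in the IAO basis, at B3LYP-D3(BJ)/def2-SVP. The transition state is early in both paths. Side by side, the two paths are about the same in the mean share of their change in bond order that the two breaking bonds have made and the synchronicity, all at the transition state.

With both transition states described, the two barriers can be set against each other. The barrier in electronic energy above the reactant at its lowest located minimum at ωB97M-V/def2-TZVP//B3LYP-D3(BJ)/def2-SVP in the gas phase of the Z-alkene path lies 3.6 kcal/mol above that of the E-alkene path. The E-alkene path is favoured over the Z-alkene path, of the paths computed.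

The two product sides each consist of a conjugated diene and dinitrogen, and they differ only at the C9-C7 double bond. Comparing these product sides, the reaction energy in electronic energy between the separate, relaxed molecules of the two sides at ωB97M-V/def2-TZVP//B3LYP-D3(BJ)/def2-SVP in the gas phase on the E-alkene path, -42.2 kcal/mol, is lower than that on the Z-alkene path, -39.5 kcal/mol.

The geometry optimisation has a method of its own, and the two barriers can be read there as well. The barrier in electronic energy above the reactant at its lowest located minimum at B3LYP-D3(BJ)/def2-SVP in the gas phase on the Z-alkene path, 8.5 kcal/mol, is higher than that on the E-alkene path, 5.8 kcal/mol.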